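The question is which bonds change in the step `NC(=O)[c:9]1o[n:2][c:4](O)[cH:1]1>>NC(=O)[C:9]12O[N:2]1[C:4](O)=[CH:1]2`, and how high its barrier comes out. A carboxamide group sits on C9, a hydroxy group on C4 and a hydrogen on C1. The steps of one class all share one pattern of changing bonds between the same elements; in this step a carbon-nitrogen bond forms, an aromatic carbon-carbon bond becomes a double bond, an aromatic carbon-carbon bond becomes a single bond, an aromatic carbon-nitrogen bond becomes a single bond, an aromatic carbon-oxygen bond becomes a single bond and an aromatic nitrogen-oxygen bond becomes a single bond; the members are steps that start from one molecule, taken from two public data sets and computed anew. For the class it counts which bonds change and which of them share an atom, nothing else in the molecule; no member has more than 10 non-hydrogen atoms.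

The reactant is an isoxazole, an aromatic five-membered ring of three carbons, one nitrogen and one oxygen. Around this ring, C9 is bonded to the ring oxygen and to C1, the ring oxygen to N2, N2 to C4, and C4 to C1. C9 and N2 are the two neighbours of the ring oxygen. The one new bond is C9-N2, which links these two neighbours. As drawn, C9-C1 drops to a single bond, C4-C1 rises to a double bond and C4-N2 drops to a single bond.

The product is a fused bicycle: a three-membered ring holding the oxygen and a four-membered ring holding a carbon-carbon double bond share one carbon-nitrogen bond. C9 now bears four single bonds, to the carboxamide carbon, the oxygen, N2 and C1, and N2 bears three, to C9, C4 and the oxygen.

In this class one molecule passes through the saddle point; its barriers here are measured from the minimum at the reactant end of the path, at B3LYP-D3(BJ)/def2-SVP, gas phase, on that level's own geometries and harmonic frequencies. Vibrations keep half a quantum each even at absolute zero: the zero-point energy; its change on the way to the saddle point goes into the barrier. This step's barrier is 96.1 kcal/mol in electronic energy and 93.0 kcal/mol with zero-point energy: a correction of -3.1 kcal/mol. Among 32 steps of this class the correction runs from -3.6 kcal/mol to -2.5 kcal/mol in four cases of five, with -3.2 kcal/mol as its median; the step told here lies inside that range. Taking 3.2 kcal/mol off the electronic barrier of each of these steps gave the one with zero-point energy to within 0.7 kcal/mol in at least four cases in five: the margin to keep. Applied here the rule yields 92.9 kcal/mol, the calculation 93.0 kcal/mol; that leaves 0.1 kcal/mol, which is inside the margin.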